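The rings of compound P, `Clc1cc[cH:9][c:3](-[c:6]2[n:7]([CH2:4]c3ccccc3)nc[cH:8]2)[c:2]1[Cl:10]`, are a benzene ring with chlorines at C2 and at the carbon beside it, and a pyrazole ring, joined by the single bond C6-C3. N7 of the pyrazole carries a benzyl group, whose phenyl ring stands away from the axis. The rings of compound Q, `C[S:15][c:18]1nn[c:16]([CH2:13]CCO)[n:12]1-[c:20]1[cH:14]cc(Cl)c(Cl)[c:19]1[Cl:17]`, are a benzene ring with chlorines on the carbon C19 and its next neighbours along the ring, and a triazole ring, joined by the single bond N12-C20. On the triazole, S15 carries a methyl group, and C16 carries a chain ending in a hydroxyl group. In each the step is a turn about the bond between two aromatic rings, through the flat form. Alike at the moving part, each axis links a chlorinated benzene ring to a nitrogen-containing aromatic ring. Different at the moving part, compound P turns about a bond from carbon to carbon, whereas compound Q turns about a bond from ring nitrogen to carbon. Behind the energies and structures stands a neural network potential named OrbMol v2. The answer begins with the atoms that flank each axis, then follows the passage, and ends with the energies.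

Compound P comes first. Next to the axis of compound P, C2 bears a chlorine, C9 bears a hydrogen, N7 bears a methylene carbon and C8 bears a hydrogen. Going through the plane brings N7 of compound P past C9 and C8 past C2. The angle between the two ring planes of compound P is about 70° at the start, 0° at the transition state and about 70° at the end, and at the saddle point the dihedral angle N7-C6-C3-C2 of compound P comes to 180°. On the edge where N7 of compound P faces C9, the closest contact at the transition state is H4···H9 at 1.88 Å, and at the saddle point, where C8 of compound P meets C2, H8···Cl10 is down to 2.39 Å. C6-C3 of compound P moves from 1.48 Å through 1.49 Å at the saddle point to 1.48 Å, and the angle C8-C6-C3 of compound P goes from 131° at the start to 130° in the transition state and to 132° at the end. The potential aims to copy ωB97M-V/def2-TZVPD.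

Compound Q comes next. Next to the axis of compound Q, C18 bears a sulfur substituent, C16 bears a methylene carbon, C19 bears a chlorine and C14 bears a hydrogen. At the saddle point C18 of compound Q faces C14 and C16 faces C19. The angle between the two ring planes of compound Q goes from about 80° at the start to 4° at the transition state and to about 85° at the end, and the torsion C18-N12-C20-C19 of compound Q measures 179° at the saddle. Where C18 of compound Q passes C14, the nearest approach is S15···H14 at 2.11 Å, and where C16 of compound Q passes C19, the nearest approach is H13···Cl17 at 2.52 Å. N12-C20 of compound Q goes from 1.42 Å at the start to 1.44 Å in the transition state and to 1.42 Å at the end, and the angle C18-N12-C20 of compound Q moves from 127° through 124° at the transition state to 127°.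

Barriers count from the first minimum, in gas-phase electronic energy. The passage costs a climb of 11.7 kcal/mol to the saddle point for compound P, and the corresponding passage presents a barrier of 30.9 kcal/mol for compound Q. A single starting conformer stands behind each barrier. The end of compound P lies at 0.7 kcal/mol against the start, which counts as level, and the end of compound Q lies at 0.1 kcal/mol against the start, which counts as level. A single way over the top was located for each molecule, and others may exist. Set side by side, the energies give the final comparison. Compound P passes over a barrier 19.2 kcal/mol lower than that of compound Q. Each molecule brings its own ring pair, its own chlorines and its own side chains to the passage. These are different molecules, so a gap in barrier need not come from the axis alone.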